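The ring of atoms in which the bonds change is where I start with this step: `C[C:3](C)=[N+:2]=[N-:5].COC(OC)[C:6]#[CH:9]>>COC(OC)[C:6]1=[CH:9][C:3](C)(C)[N:2]=[N:5]1`. At the saddle point the reacting atoms form a ring of five atoms: C3, N2 and N5 from one molecule, C6 and C9 from the other. As drawn, from left to right, this step is a 1,3-dipolar cycloaddition of a diazo compound to an alkyne.

Look at the two molecules. On the left, C3 carries two methyl groups and is joined to N2, and N2 is joined to the end nitrogen N5. The other molecule has a terminal triple bond between C6 and C9; C9 holds a hydrogen, and C6 holds a carbon with two methoxy groups on it. As drawn, two bonds form: C3-C9 and N5-C6. C3-N2 drops to a single bond. The triple bond C9-C6 is drawn as a double bond in the product, a ring of five atoms with N2 and N5 side by side.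

The thing I ask of any computed barrier is the level behind it. Here the saddle point and the minima on both sides were optimised at B3LYP-D3(BJ)/def2-SVP, in the gas phase, and every other level in this set is a single point on those geometries. How high is the barrier at the level of the geometries? What do the other two levels give for this same saddle point? And how far does each of those numbers lie from the first?

Unless the sentence names something else, read every energy as electronic energy at B3LYP-D3(BJ)/def2-SVP in the gas phase and every barrier as measured from the separated molecules. For this step the calculation gives a barrier of 7.5 kcal/mol at B3LYP-D3(BJ)/def2-SVP in the gas phase, in electronic energy, above the separated molecules. The name of the next level differs by the dispersion term alone: B3LYP/def2-SVP. Next comes a barrier of 14.3 kcal/mol at B3LYP/def2-SVP//B3LYP-D3(BJ)/def2-SVP in the gas phase, in electronic energy, above the separated molecules. The third level has another functional and another basis set: ωB97M-V/def2-TZVP. Here the calculation arrives at a barrier of 10.2 kcal/mol at ωB97M-V/def2-TZVP//B3LYP-D3(BJ)/def2-SVP in the gas phase, in electronic energy, above the separated molecules.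

Now the whole step, from the two separate molecules to the ring product. In the same order of levels, the list opens with a -58.6 kcal/mol reaction energy at B3LYP-D3(BJ)/def2-SVP in the gas phase, in electronic energy, between the separate, relaxed molecules of the two sides. Then there is a -52.0 kcal/mol reaction energy at B3LYP/def2-SVP//B3LYP-D3(BJ)/def2-SVP in the gas phase, in electronic energy, between the separate, relaxed molecules of the two sides. Last stands a -61.6 kcal/mol reaction energy at ωB97M-V/def2-TZVP//B3LYP-D3(BJ)/def2-SVP in the gas phase, in electronic energy, between the separate, relaxed molecules of the two sides.

Back to the barrier and the distance between levels. What does the dispersion term do to it? At B3LYP-D3(BJ)/def2-SVP, in electronic energy, the D3(BJ) dispersion term lowers the barrier, counted from the separated molecules, by 6.8 kcal/mol. And the third level, set against the level of the geometries? With B3LYP-D3(BJ)/def2-SVP as the reference, ωB97M-V/def2-TZVP//B3LYP-D3(BJ)/def2-SVP gives a barrier, counted from the separated molecules, that is 2.7 kcal/mol higher, in electronic energy in the gas phase.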